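Question: for the ring closure of `C=C/C=C\C(=O)c1ccccc1Cl` to `Clc1ccccc1C1=CC=CCO1`, how high is the barrier at each of three levels of theory applied to the same optimised structures?

Answer. Start from the drawn structures, with labels `Clc1ccccc1[C:1](/[CH:3]=[CH:7]\[CH:4]=[CH2:6])=[O:2]>>Clc1ccccc1[C:1]1=[CH:3][CH:7]=[CH:4][CH2:6][O:2]1`. The carbonyl carbon C1 bears a chlorophenyl ring whose chlorine stands next to the point of attachment. C1 is double-bonded to O2 and singly bonded to C3. From C3 a chain of four carbons runs out: C3 is double-bonded to C7, C7 is singly bonded to C4, and C4 is double-bonded to the terminal methylene C6. O2 and C6 are thus the two ends of a chain of six atoms with three double bonds in alternation.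

In the product O2 is bonded to C6, so a six-membered ring with one oxygen has closed. The bond C6-O2 forms. C1-O2 drops to a single bond, C7-C3 drops to a single bond, and C6-C4 drops to a single bond. C3-C1 rises to a double bond, and C4-C7 rises to a double bond. The chlorophenyl group stays on C1 and takes no part in the list of changing bonds.

The saddle point and the minima on both sides were optimised at B3LYP-D3(BJ)/def2-SVP; each of the other two levels is a single point on those structures. What is open: how high is the barrier at the level of the geometries, what do the other two levels give for it, and by how much does each of them differ from the geometry's own level?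

On the convention, what follows is electronic energy at B3LYP-D3(BJ)/def2-SVP in the gas phase wherever nothing else is named, with each barrier counted from the reactant at its lowest located minimum.

For the closure of C6-O2 the calculation finds a 21.2 kcal/mol barrier in electronic energy above the reactant at its lowest located minimum at B3LYP-D3(BJ)/def2-SVP in the gas phase. The single point with the next level in the series yields a 22.9 kcal/mol barrier in electronic energy above the reactant at its lowest located minimum at M06-2X/6-31G(d)//B3LYP-D3(BJ)/def2-SVP in the gas phase. The third level gives a 23.1 kcal/mol barrier in electronic energy above the reactant at its lowest located minimum at ωB97X-D/def2-TZVP//B3LYP-D3(BJ)/def2-SVP in the gas phase.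

Now the reaction energies, in the same order of levels. The geometry's own level has a -0.5 kcal/mol reaction energy in electronic energy between the separate, relaxed molecules of the two sides at B3LYP-D3(BJ)/def2-SVP in the gas phase. Next comes a -4.2 kcal/mol reaction energy in electronic energy between the separate, relaxed molecules of the two sides at M06-2X/6-31G(d)//B3LYP-D3(BJ)/def2-SVP in the gas phase. The third entry is a -1.0 kcal/mol reaction energy in electronic energy between the separate, relaxed molecules of the two sides at ωB97X-D/def2-TZVP//B3LYP-D3(BJ)/def2-SVP in the gas phase.

What remains are the shifts of the barrier against the geometry's own level. In electronic energy in the gas phase, the change from B3LYP-D3(BJ)/def2-SVP to M06-2X/6-31G(d)//B3LYP-D3(BJ)/def2-SVP raises the barrier, counted from the reactant at its lowest located minimum, by 1.7 kcal/mol. In electronic energy in the gas phase, the change from B3LYP-D3(BJ)/def2-SVP to ωB97X-D/def2-TZVP//B3LYP-D3(BJ)/def2-SVP raises the barrier, counted from the reactant at its lowest located minimum, by 1.9 kcal/mol.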